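How high is the barrier for this azide chain to close onto the ring nitrogen, and what does the transition state look like?

Those are two questions, so we take them in turn. Start with what the forecaster could see, and what not. It was given the drawn reaction, `COc1ccc(-c2cc[n:5][c:6]([N:8]=[N+:3]=[N-:2])c2)cc1>>COc1ccc(-c2cc[n:5]3[c:6](c2)[n:8][n:3][n:2]3)cc1`, along with the bonds that change, the level and the medium. It saw no number from the calculation: no energy, no length, no bond order.

As drawn, from left to right, this step is an azide-tetrazole ring closure.

Now read the drawing slowly. N5 is the nitrogen of the pyridine ring, and its neighbour C6 carries the azide chain N8, N3, N2, with N2 at the free end. Joining N2 to N5 closes a five-membered ring of N5, C6, N8, N3 and N2, fused to the six-membered pyridine ring. N5-N2 is the one new bond drawn, and no bond is drawn breaking. The pyridine ring also carries a methoxyphenyl group.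

The forecaster reasoned that the lone pair of N5 would attack N2. It expected the azide to bend and pivot while the electrons shifted into the new ring. The forecaster thought the methoxyphenyl group should lower the barrier slightly. From these structures it guessed a value for the barrier. The forecaster pictured a central transition state. It reasoned that the azide would have to bend substantially before the new bond began to form. It guessed a length for N5-N2 at that point. It expected that length to sit long against the finished single bond but inside van der Waals contact.

Now we turn to the calculation. The transition state on the path has a single imaginary frequency of 271i cm-1. Along the path the bonds change in one stage.

Take the height of the climb next. Unless something else is named, an energy here is an electronic energy at ωB97M-V/def2-TZVP on geometries from B3LYP-D3(BJ)/def2-SVP in the gas phase, and a barrier is counted from the reactant at its lowest located minimum. The calculation gives a barrier in electronic energy above the reactant at its lowest located minimum at ωB97M-V/def2-TZVP//B3LYP-D3(BJ)/def2-SVP in the gas phase that comes to 20.0 kcal/mol. The blind forecast of 19.0 kcal/mol for the barrier in electronic energy above the reactant at its lowest located minimum at ωB97M-V/def2-TZVP//B3LYP-D3(BJ)/def2-SVP in the gas phase lies 1.0 kcal/mol under the calculated value and counts as a hit. Between the two ends of the step lies a reaction energy of -4.5 kcal/mol in electronic energy between the separate, relaxed molecules of the two sides at ωB97M-V/def2-TZVP//B3LYP-D3(BJ)/def2-SVP in the gas phase.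

The forming bond comes next, and the optimised structure has N5-N2 at 1.98 Å at the transition state. The forecast of 1.95 Å for N5-N2 is 0.03 Å shorter than the calculated value and counts as a hit. The closed ring then shows N5-N2 at 1.35 Å at the product end of the path.

That leaves the look of the transition state, and for this we need the bonding. By bond order is meant the Wiberg bond order in the IAO basis, by charge the IAO charge, at B3LYP-D3(BJ)/def2-SVP. The structure on the saddle has N5-N2 with a bond order of 0.44 at the transition state, C6-N8 with a bond order of 1.17 and N3-N2 with a bond order of 2.09. N5-N2 stands at 37% of its change in bond order. The blind forecast that the transition state would be central does not hold: the transition state is early.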